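Let us look at the groups around the reacting atoms in this drawing: `CC[C:8](=[O:6])[C@@:1](O)([O-:9])[CH:2]1OCCO1>>CC[C@:8]([O-:6])([C:1](O)=[O:9])[CH:2]1OCCO1`. On the left, C1 carries a hydroxyl group and O9, the oxygen with the negative charge. C1 has two carbon neighbours. One is C8, a ketone carbon with a double bond to O6 and an ethyl group. The other is C2, which bears one hydrogen and sits between two ring oxygens. That ring has five atoms: three carbons and two oxygens, and it comes through the drawing unchanged.

Now we compare the two sides. C1-C2 breaks and C2-C8 forms, so the ring carbon moves over to the neighbouring carbon. O9-C1 rises to a double bond, which leaves a carboxylic acid on the right. C8-O6 drops to a single bond, and the negative charge now stands on O6.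

The step drawn here, read from left to right, is a 1,2-shift of a carbon group in the hydroxide adduct of an aliphatic 1,2-diketone, the migration step of the benzilic acid rearrangement.

That leaves us several open questions. Is there anything on the path between the two ends? How long are the two carbon-carbon bonds at the saddle point? Which of them has come further? How high is the climb, and where does the step end?

The path runs in one stage. The saddle point has a single imaginary frequency of 247i cm-1. For the bond lengths, the optimised structure has lengths of 2.29 Å for C2-C8 and 2.12 Å for C1-C2 at the transition state. To place those two values, we look at the ends of the path. The bond to be broken has C1-C2 measuring 1.56 Å at the reactant end of the path, and the bond to be made has C2-C8 measuring 1.57 Å at the product end of the path.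

To follow the bonds and atoms we need one convention: charges are IAO charges and bond orders are Wiberg bond orders in the IAO basis. How far has each bond come? C1-C2 has made 63% of its change in bond order at the transition state, and C2-C8 has made 26% of its change in bond order. Along the path C2-C8 lags behind C1-C2. Taking the pair, on average the two forming and breaking bonds stand at 45% of their change in bond order at the transition state, and this is a central transition state.

What about the two carbon-oxygen bonds on either side of the shift? The saddle point has an O9-C1 bond order of 1.42 at the transition state and a C8-O6 bond order of 1.49.

Does the migrating carbon carry electrons across? We begin with C2 with a charge of 0.23 e at the reactant end of the path and reach C2 with a charge of 0.14 e at the transition state. At the carbon receiving it, the pair of values is C8 with a charge of 0.37 e at the reactant end of the path and C8 with a charge of 0.28 e at the transition state.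

Now we turn to the energy. Energies are given in free energy (low modes after Grimme, 1 M) at B3LYP-D3(BJ)/ma-def2-SVP (with p functions on hydrogen) in a conductor-like polarizable continuum model of water, unless something else is named, and a barrier is counted from the minimum at the reactant end of the path; the geometries were optimised in that medium too. How high is the climb? The calculation gives a barrier in free energy (low modes after Grimme, 1 M) above the minimum at the reactant end of the path at B3LYP-D3(BJ)/ma-def2-SVP (with p functions on hydrogen) in a conductor-like polarizable continuum model of water that comes to 18.0 kcal/mol. And where does the step end? It closes with a -4.2 kcal/mol reaction energy in free energy (low modes after Grimme, 1 M) between the minima at the two ends of the path at B3LYP-D3(BJ)/ma-def2-SVP (with p functions on hydrogen) in a conductor-like polarizable continuum model of water.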